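Which bonds have to be broken and made in `COC(OC)c1cccc([C:8]2=[CH:9][C:5](=[O:7])[C:3](=[O:6])[O:1]2)c1>>COC(OC)c1cccc([C:8]([CH:9]=[C:5]=[O:7])=[O:1])c1.[C-:3]#[O+:6]`? O1-C3 and C3-C5 break, and no two atoms that stand apart on the left are joined on the right. The step drawn here, read from left to right, is a loss of carbon monoxide from a furan-2,3-dione to an alpha-oxoketene.

What do you have on the left? You have one molecule: a benzene ring with two substituents in a meta relationship, a dimethoxymethyl group and a five-membered ring of one oxygen and four carbons. Walk round that ring and you meet O1, C3, C5, C9 and C8. What sits on those atoms? O6 is a carbonyl oxygen on C3, O7 is a carbonyl oxygen on C5, C9 carries one hydrogen, and C8 carries the benzene ring.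

And on the right? You have two molecules. One is carbon monoxide, made of C3 and O6 alone, with a formal negative charge on C3 and a formal positive charge on O6. The other has an open chain of C8, C9, C5 and O7 on the benzene ring, with O1 as a carbonyl oxygen on C8.

What becomes of the bonds between atoms that stay joined? O1-C8 rises to a double bond. C9-C8 drops to a single bond. C5-C9 rises to a double bond. C3-O6 rises to a triple bond.

Both reaction energies are taken between the separate, relaxed molecules of the two sides, the reactant side's energy being taken off the product side's; in this class one molecule becomes two; the geometries, the harmonic frequencies and the energies all come from one level, B3LYP-D3(BJ)/def2-SVP in the gas phase; free energies are for ideal gases at 298.15 K, each species at 1 atm. In electronic energy the reaction energy is 22.5 kcal/mol, in free energy 6.6 kcal/mol: this step's correction comes to -15.9 kcal/mol. -13.2 kcal/mol is the entropy term by itself: splitting one molecule into two trades vibration for translation and rotation; zero-point energy and thermal enthalpy make up the other -2.7 kcal/mol of the correction. Over 8,144 computed steps of every class in which one molecule becomes two (up to 24 non-hydrogen atoms), around a median of -15.1 kcal/mol, four in five of the corrections lie from -17.1 kcal/mol to -13.3 kcal/mol; for a similar step of a class not counted here: take 15.1 kcal/mol off its electronic reaction energy; margin 2.0 kcal/mol. That margin comes from the steps counted, most of which lose a small molecule, and does not hold for every class: many steps that split a molecule take off about 18 kcal/mol. In this class by itself 350 steps are counted: a median correction of -15.7 kcal/mol, with four in five from -16.2 kcal/mol to -14.9 kcal/mol; this step's own correction lies inside that range. On a further step of the class the estimate of the reaction energy in free energy is its electronic reaction energy less 15.7 kcal/mol, give or take 0.8 kcal/mol, as far as that range reaches from the median; it is the correction's spread that the margin measures: how accurate the reaction energy is at this level is another matter. Here the rule by the count of molecules yields 7.4 kcal/mol and the calculation 6.6 kcal/mol: a gap of 0.8 kcal/mol, inside that rule's margin of 2.0 kcal/mol. The class's rule yields 22.5 kcal/mol less 15.7 kcal/mol, that is 6.8 kcal/mol, and leaves 0.2 kcal/mol to the computed 6.6 kcal/mol: inside the class's margin of 0.8 kcal/mol; here the class's rule comes nearer. On the same geometries the more reliable ωB97M-V/def2-TZVP gives this step an electronic reaction energy of +14.5 kcal/mol.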